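`C[C@@H:8]1[O:5][CH:3]=[C:9]1c1ccncc1`

As drawn, a methyl group and a hydrogen sit on C8, a pyridine ring sits on C9, and a single hydrogen sits on C3, while O5 carries no group at all. The pyridine ring is attached through the ring carbon opposite its nitrogen, and no bond to that nitrogen changes. The reactant, `C[C@@H:8]1[O:5][CH:3]=[C:9]1c1ccncc1`, is a four-membered ring of three carbons and one oxygen, with one double bond inside the ring and the pyridine ring as a substituent on it. Around the small ring the atoms run C8, O5, C3, C9 and back to C8. C8 is a saturated carbon and the stereogenic centre of the molecule, C3 and C9 are the two alkene carbons, and O5 links C8 to C3.

The reaction is `C[C@@H:8]1[O:5][CH:3]=[C:9]1c1ccncc1>>C/[CH:8]=[C:9](\c1ccncc1)[CH:3]=[O:5]`. The ring opens: O5-C8 breaks, O5-C3 rises to a double bond, C9-C8 rises to a double bond, and C3-C9 drops to a single bond. All four bonds of the small ring change, and no new bond forms between atoms that were apart in the reactant.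

The product, `C/[CH:8]=[C:9](\c1ccncc1)[CH:3]=[O:5]`, is an open-chain unsaturated aldehyde. C3 is now the aldehyde carbon, still bearing its hydrogen, and O5 is the carbonyl oxygen. C9 keeps the pyridine ring and now also carries the aldehyde group. C8 keeps the methyl group and its hydrogen, and as an alkene carbon it has ceased to be a stereogenic centre. One molecule goes in and one comes out, with the same atoms on both sides, so the product is an isomer of the reactant.

A card of this reaction's class is counted over 54 reactions that we have computed ourselves, each with a path that joins its two ends; each is, as drawn, a four-electron ring opening of a 2H-oxete; all of them are computed here along the path that forms the new stereogenic double bond in the (E) form, start from a 2H-oxete with two groups, one of them a methyl group, and have 10 to 16 non-hydrogen atoms in all. At ωB97M-V/def2-TZVP//B3LYP-D3(BJ)/def2-SVP in the gas phase, all energies are electronic; a barrier counts from the minimum at the reactant end of the path. The card's barriers have a median of 24.9 kcal/mol; eight of ten lie between 18.9 kcal/mol and 26.8 kcal/mol. With each member left out in turn, the median of the others misses its barrier by 2.8 kcal/mol on the mean and comes within two kcal/mol for 56% of them. Left out in its turn, this reaction is given 24.9 kcal/mol. Its calculated barrier is 26.0 kcal/mol. Against the card's middle eight tenths this barrier lies inside the span. At 1.1 kcal/mol too low, the estimate's miss is smaller than the card's mean error of 2.8 kcal/mol. At the saddle point, O5-C8: between 1.96 Å and 2.07 Å in eight of ten of the card's reactions, 1.98 Å by the card's estimate, 2.00 Å in the calculation. The saddle point is central, judged by how far the bond changes have come.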